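A: Begin with what the forecaster could see. It had the drawn structures, the list of bonds that change, the method and the medium. It had no energy, no length and no bond order from any calculation.

B: Then let us look at the same drawing. What is the starting molecule?

A: It is `CCCC(C)(C)ON`, written with labels as `C[CH2:1][CH2:7][C:4](C)(C)[O:2]N`. O2 carries the amino group and sits on C4, and C4 also carries two methyl groups. C7 is the methylene next to C4, and C1 is the methylene beyond C7.

B: And the products?

A: There are two fragments, the alkene `[CH2:7]=[C:4](C)C` and the smaller aminooxy compound `C[CH2:1][O:2]N`. C1-O2 forms. C7-C1 breaks, and C4-O2 breaks. C4-C7 rises to a double bond.

B: So the oxygen moves from C4 to C1 while the chain is cut between them. Which atoms take part?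

A: C4, C7, C1 and O2. The reacting atoms form a ring of four atoms at the transition state.

B: How did the forecaster reason toward a barrier?

A: The forecaster reasoned that a shift through four centres would be costly, because the migrating oxygen would have to bridge two carbons at once with poor overlap. It thought that no hydrogen and no pi system could ease the passage.

B: Did it see anything that helps?

A: The forecaster argued that the two methyl groups on C4 should stabilise positive character developing there as the oxygen departs. It mistakenly thought that the nitrogen on oxygen should make the aminooxy group a reasonably good leaving group, though as an anion that group is a poor one, much like an alkoxide. It also expected attack at the primary carbon to be unhindered. Even so, the forecaster concluded that the poor overlap of the four-centre arrangement would decide the height of the barrier.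

B: And the geometry?

A: The forecaster pictured the oxygen roughly symmetrically between its two carbons, and it expected both partial bonds to be stretched beyond a normal single bond. As to position along the path, the forecaster judged that the transition state would be central.

B: Now the calculation. Where does the oxygen start and where does it end?

A: The optimised reactant has a C4-O2 distance of 1.45 Å at the reactant end of the path. On the other side, the new bond settles at a C1-O2 distance of 1.42 Å at the product end of the path.

B: And in between, on the side of the carbon that receives it?

A: The saddle point shows a C1-O2 distance of 2.10 Å at the transition state. For this contact, the forecast of 2.05 Å for C1-O2 came out 0.05 Å too short, which counts as a hit.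

B: The bond that the oxygen leaves?

A: There the structure has a C4-O2 distance of 2.01 Å. The forecast of 2.05 Å for C4-O2 came out 0.04 Å too long, which counts as a hit.

B: What of the carbon-carbon bond that is cut?

A: It begins with a C7-C1 distance of 1.54 Å at the reactant end of the path, and the saddle point has a C7-C1 distance of 2.35 Å at the transition state.

B: Lengths are one measure. How far have the bonds changed electronically?

A: A word on definitions: the bond orders are of Wiberg's kind, in the IAO basis and the charges are IAO charges, at B3LYP-D3(BJ)/def2-SVP. By that measure C1-O2 stands at 42% of its change in bond order at the transition state, and C7-C1 stands at 60% of its change in bond order. For the third bond, C4-O2 stands at 65% of its change in bond order.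

B: And the bond that becomes the alkene?

A: The calculation finds C4-C7 with a bond order of 1.47.

B: What is the overall mark of progress?

A: Over the set, on average the three forming and breaking bonds stand at 56% of their change in bond order. On the question of position, the blind forecast that the transition state would be central holds: this is a central transition state.

B: Does the path show any pause?

A: In the calculation the path runs in one stage.

B: Then the energies. By what convention are they counted?

A: Here what follows is electronic energy at ωB97M-V/def2-TZVP on geometries from B3LYP-D3(BJ)/def2-SVP in the gas phase wherever nothing else is named, with each barrier counted from the minimum at the reactant end of the path.

B: What separates the two ends of the path?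

A: The fragmentation comes with a 16.6 kcal/mol reaction energy in electronic energy between the minima at the two ends of the path at ωB97M-V/def2-TZVP//B3LYP-D3(BJ)/def2-SVP in the gas phase.

B: And how high is the saddle?

A: The four-membered arrangement costs a barrier in electronic energy above the minimum at the reactant end of the path at ωB97M-V/def2-TZVP//B3LYP-D3(BJ)/def2-SVP in the gas phase that comes to 97.5 kcal/mol.

B: How does that compare with the estimate made from the drawing alone?

A: The blind forecast of 64.0 kcal/mol for the barrier in electronic energy above the minimum at the reactant end of the path at ωB97M-V/def2-TZVP//B3LYP-D3(BJ)/def2-SVP in the gas phase came out 33.5 kcal/mol too low.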